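`C=C/[CH:9]=[N+:2](/C)[O-:3].COC[C:6]#[N:7]>>C=C[C@@H:9]1[N:2](C)[O:3][C:6](COC)=[N:7]1`

`C=C/[CH:9]=[N+:2](/C)[O-:3].c1coc([C:6]#[N:7])n1>>C=C[C@@H:9]1[N:2](C)[O:3][C:6](c2ncco2)=[N:7]1`

The two reactions shown share their class: either one, taken from left to right as drawn, is a 1,3-dipolar cycloaddition of a nitrone to a cyano group.

One change separates the two: the group on C6 is methoxymethyl in the methoxymethyl member and oxazol-2-yl in the oxazol-2-yl member. Left-hand side, both members: two separate molecules. One is the nitrone, with a formal plus charge on N2 and a formal minus charge on O3. The other is the cyano compound, with the varied group hanging on C6. Right-hand side, both members: one molecule, built around a five-membered ring. Reading round it: C9, N2, O3, C6, N7, back to C9. Two bonds are new there, C9-N7 and O3-C6. Nothing is cut apart, but C9-N2 is double on the left and single on the right, and N7-C6 is triple on the left and double on the right. The formal charges on N2 and O3 are gone. Now the group itself. On both sides it sits directly on C6, an atom whose bonds change: on the left on the cyano carbon, on the right on the ring carbon between O3 and N7. The methoxymethyl group is attached through its methylene carbon, the oxazol-2-yl group through the ring carbon between its own ring oxygen and ring nitrogen.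

The reaction energies compared are electronic ones, from the single level B3LYP-D3(BJ)/def2-SVP; in the solvent model no structure is relaxed again: reactants and products stand as optimised in the gas phase; a reaction energy is, for both members, the difference between the separate, relaxed molecules of the two sides, left-hand side subtracted from right-hand side; lower means further towards the negative; at 1.0 kcal/mol or less apart, two reaction energies are too close to call. For the reaction energy in the gas phase the calculation returns -20.1 kcal/mol for the methoxymethyl member and -21.0 kcal/mol for the oxazol-2-yl member, 0.9 kcal/mol from each other: no lower member is named. In a conductor-like polarizable continuum model of acetonitrile the reaction energy of the methoxymethyl member is -13.9 kcal/mol and that of the oxazol-2-yl member -17.3 kcal/mol; the difference comes to 3.4 kcal/mol, and the lower value belongs to the oxazol-2-yl member. The difference, the oxazol-2-yl member's reaction energy less the methoxymethyl member's, is itself a reaction energy: that of a formal exchange, the oxazol-2-yl member's reaction run forwards and the methoxymethyl member's run backwards. Between the gas phase and the conductor-like model of acetonitrile the shifts in reaction energy are +6.2 kcal/mol for the methoxymethyl member, +3.7 kcal/mol for the oxazol-2-yl member; that takes the difference from -0.9 kcal/mol to -3.4 kcal/mol: a change of 2.5 kcal/mol. From 43 reactions of this class 48 pairs were formed and counted: this change of medium shifts a reaction energy by 5.1 kcal/mol and the difference within a pair by 0.7 kcal/mol, median sizes; in eight pairs out of ten the difference changes by at most 2.6 kcal/mol; a lower member is named in the gas phase in 27 pairs; in the conductor-like model of acetonitrile that member stays lower in 25, gives way in 2, and the call is too close in none; this pair was itself counted. For one more pair from the class, take the difference in the conductor-like model of acetonitrile to be its value in the gas phase: within 2.6 kcal/mol of that value eight times out of ten; in 25 of the 27 ranked pairs the lower member stays the same; single reaction energies are shifted at least twice as much, 5.1 kcal/mol against 0.7 kcal/mol in the median; the accuracy of the continuum model is not what these counts test. This pair: a change of 2.5 kcal/mol in the difference, within the 2.6 kcal/mol that covers eight pairs in ten; in the gas phase no lower member can be named, while in the conductor-like model of acetonitrile the oxazol-2-yl member lies lower.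

How often such an estimate holds was counted on some computed cases of the class; for further cases it may hold less often.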